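The forecaster had the drawing and the list of bonds that change, and it saw no number from any calculation. The drawing is this: `C[C:4]1=[CH:7][CH2:11][CH:3]=[C:9](C(F)F)[CH2:5]1>>C[c:4]1[cH:7][cH:11][cH:3][c:9](C(F)F)[cH:5]1.[H][H]`. As drawn, from left to right, this step is a loss of dihydrogen from a cyclohexa-1,4-diene to an arene.

The ring has six carbons. C5 carries H5 and C11 carries H11, and these are the two saturated ring carbons. C4 bears a methyl group and C9 a difluoromethyl group, and both of these carbons are joined to C5. C11 is joined to C7 and C3, which carry no substituent. H11-C11 and C5-H5 break, and H11-H5 forms. The drawing cannot tell how high the climb is, how long these bonds are at the saddle point, or what the transition state looks like.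

The forecaster reasoned that the two carbon-hydrogen bonds would have to weaken a good deal before the new bond gave much back. It expected the ring substituents to act mostly as spectators. The forecaster thought that their effects on the barrier would nearly cancel, and that the height would stay near that of the unsubstituted ring. The forecaster argued that the difluoromethyl group next to C5 would loosen H5 a little. It expected a mild asymmetry at the transition state, with C5-H5 stretched slightly further than H11-C11. That gap should stay slight because a remote group would have a weak hold on the forming arene. The forecaster concluded that the transition state would be central, with the old bonds broken about as far as the new one was made.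

What has to be known, then? The saddle point comes before anything else: does one exist for this exchange of atoms? The optimised structure has a single imaginary frequency of 1420i cm-1, and the path runs in one stage. Which bonds carry that motion? H11-H5 makes up 46% of the stretching of the three forming and breaking bonds in the imaginary mode; H11-C11 makes up 26% of the stretching of the three forming and breaking bonds in the imaginary mode; C5-H5 makes up 28% of the stretching of the three forming and breaking bonds in the imaginary mode.

Now the distances, and the carbon with no substituted neighbour. The path opens with H11-C11 measuring 1.11 Å at the reactant end of the path and reaches H11-C11 measuring 1.52 Å at the transition state. The forecast of 1.46 Å for H11-C11 came out 0.06 Å too short, which counts as a hit. Next comes C5, the carbon between the two substituted positions. Here the path opens with C5-H5 measuring 1.11 Å at the reactant end of the path and reaches C5-H5 measuring 1.50 Å at the transition state. The forecast of 1.49 Å for C5-H5 came out 0.01 Å too short, which counts as a hit. Is there a real gap between these two distances? Set side by side, H11-C11 at the transition state, 1.52 Å, and C5-H5, 1.50 Å, are about the same. And the bond between the hydrogens? The saddle point has H11-H5 measuring 1.02 Å at the transition state, and the path closes with H11-H5 measuring 0.76 Å at the product end of the path.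

Distances are one gauge; bond orders are another. Charges are IAO charges and bond orders are Wiberg bond orders in the IAO basis, at B3LYP-D3(BJ)/def2-SVP. For the three bonds in the exchange, the calculation assigns a bond order of 0.43 for H11-H5 at the transition state, a bond order of 0.45 for H11-C11 and a bond order of 0.46 for C5-H5. Does the ring take part as well? Beside C11 stand a bond order of 1.20 for C11-C7 and a bond order of 1.20 for C11-C3. Beside C5 stand a bond order of 1.17 for C4-C5 and a bond order of 1.17 for C5-C9. Further round the ring come a bond order of 1.66 for C7-C4 and a bond order of 1.65 for C9-C3.

How far has each of the three exchanging bonds come? H11-H5 has made 44% of its change in bond order; H11-C11 has made 52% of its change in bond order; C5-H5 has made 51% of its change in bond order. On average the three forming and breaking bonds stand at 49% of their change in bond order. Can the two carbon-hydrogen bonds be told apart on this gauge? At the transition state, H11-C11 and C5-H5 are about equally far along, and along the path H11-C11 and C5-H5 change together. On the position of the saddle point along the path, the blind forecast that the transition state would be central holds: the transition state is central.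

One further check concerns the two hydrogens: what charge do they carry on the way? The computed path pairs a charge of 0.14 e on H11 at the reactant end of the path with a charge of 0.03 e on H11 at the transition state. It pairs a charge of 0.14 e on H5 at the reactant end of the path with a charge of 0.04 e on H5 at the transition state.

The height of the climb is still open, and it needs a convention. Unless something else is named, an energy here is an electronic energy at M06-2X/def2-TZVP on geometries from B3LYP-D3(BJ)/def2-SVP in the gas phase, and a barrier is counted from the reactant at its lowest located minimum. Between the two ends of the step the calculation places a 3.3 kcal/mol reaction energy in electronic energy between the separate, relaxed molecules of the two sides at M06-2X/def2-TZVP//B3LYP-D3(BJ)/def2-SVP in the gas phase. Does a surrounding continuum alter the climb? Going from the gas phase to the SMD (solvation model based on density) continuum model of acetonitrile at B3LYP-D3(BJ)/def2-SVP, in electronic energy, moves the barrier, counted from the reactant at its lowest located minimum, by 0.2 kcal/mol, which counts as about the same. Going from the gas phase to the SMD (solvation model based on density) continuum model of toluene at B3LYP-D3(BJ)/def2-SVP, in electronic energy, moves the barrier, counted from the reactant at its lowest located minimum, by 0.1 kcal/mol, which counts as about the same. And how high is the climb itself, and how much does that answer depend on the method? With the saddle point and the minima on both sides kept as optimised at B3LYP-D3(BJ)/def2-SVP, the barrier in electronic energy above the reactant at its lowest located minimum in the gas phase comes to 48.2 kcal/mol at B3LYP-D3(BJ)/def2-SVP, 54.1 kcal/mol at M06-2X/6-31G(d), 48.0 kcal/mol at PBE0-D3(BJ)/def2-TZVP, 53.1 kcal/mol at ωB97X-D/def2-SVP and 52.7 kcal/mol at M06-2X/def2-TZVP. The blind forecast of 45.0 kcal/mol for the barrier in electronic energy above the reactant at its lowest located minimum at M06-2X/def2-TZVP//B3LYP-D3(BJ)/def2-SVP in the gas phase came out 7.7 kcal/mol too low.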